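Exam question: how high is the barrier to loss of dinitrogen from `c1ccc(-[c:8]2[n:3][n:2][n:7](-c3cccnc3)[n:5]2)cc1`, and how far does that number differ from level to level?

The molecule has a five-membered ring of one carbon and four nitrogens, joined in the order C8, N3, N2, N7, N5 and back to C8. A phenyl group stands on C8 and a pyridyl group on N7. N3 and N2 carry no substituent, and neither does N5. In the step, two ring bonds break, C8-N3 and N7-N2. N3 and N2 leave as `N#N`, with a triple bond drawn between them. What remains is the open chain `[C:8](#[N+:5][N-:7]c1cccnc1)c1ccccc1`, with a triple bond drawn between C8 and N5, a formal plus charge on N5 and a formal minus charge on N7.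

The saddle point and the minima on both sides were optimised at B3LYP-D3(BJ)/def2-SVP, and every other level here is a single point on those geometries. How high is the saddle point above the reactant? What is the reaction energy? What does each other level give for these two numbers, and what shift does each barrier show?

What follows is electronic energy at B3LYP-D3(BJ)/def2-SVP in the gas phase wherever nothing else is named, with each barrier counted from the reactant at its lowest located minimum. For the opening of the ring, the calculation finds a 37.1 kcal/mol barrier in electronic energy above the reactant at its lowest located minimum at B3LYP-D3(BJ)/def2-SVP in the gas phase. The step as a whole comes out with a 19.9 kcal/mol reaction energy in electronic energy between the separate, relaxed molecules of the two sides at B3LYP-D3(BJ)/def2-SVP in the gas phase.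

The first single point changes the basis set alone. Its result for the saddle point is a 33.6 kcal/mol barrier in electronic energy above the reactant at its lowest located minimum at B3LYP-D3(BJ)/def2-TZVP//B3LYP-D3(BJ)/def2-SVP in the gas phase. For the whole step it yields a 12.8 kcal/mol reaction energy in electronic energy between the separate, relaxed molecules of the two sides at B3LYP-D3(BJ)/def2-TZVP//B3LYP-D3(BJ)/def2-SVP in the gas phase. In electronic energy in the gas phase, the change from B3LYP-D3(BJ)/def2-SVP to B3LYP-D3(BJ)/def2-TZVP//B3LYP-D3(BJ)/def2-SVP lowers the barrier, counted from the reactant at its lowest located minimum, by 3.5 kcal/mol.

The second single point keeps that basis set and changes the functional. Here the saddle point stands at a 43.4 kcal/mol barrier in electronic energy above the reactant at its lowest located minimum at PBE0-D3(BJ)/def2-TZVP//B3LYP-D3(BJ)/def2-SVP in the gas phase, and the step has a 24.4 kcal/mol reaction energy in electronic energy between the separate, relaxed molecules of the two sides at PBE0-D3(BJ)/def2-TZVP//B3LYP-D3(BJ)/def2-SVP in the gas phase. In electronic energy in the gas phase, the change from B3LYP-D3(BJ)/def2-SVP to PBE0-D3(BJ)/def2-TZVP//B3LYP-D3(BJ)/def2-SVP raises the barrier, counted from the reactant at its lowest located minimum, by 6.3 kcal/mol.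

The third single point differs from the geometry's level in both functional and basis set. This single point has a 46.4 kcal/mol barrier in electronic energy above the reactant at its lowest located minimum at M06-2X/6-31G(d)//B3LYP-D3(BJ)/def2-SVP in the gas phase, and the products stand at a 23.5 kcal/mol reaction energy in electronic energy between the separate, relaxed molecules of the two sides at M06-2X/6-31G(d)//B3LYP-D3(BJ)/def2-SVP in the gas phase. In electronic energy in the gas phase, the change from B3LYP-D3(BJ)/def2-SVP to M06-2X/6-31G(d)//B3LYP-D3(BJ)/def2-SVP raises the barrier, counted from the reactant at its lowest located minimum, by 9.3 kcal/mol.

The remaining single point returns to the basis set of the geometry's level under another functional. The saddle point now has a 48.8 kcal/mol barrier in electronic energy above the reactant at its lowest located minimum at ωB97X-D/def2-SVP//B3LYP-D3(BJ)/def2-SVP in the gas phase, and the step has a 27.2 kcal/mol reaction energy in electronic energy between the separate, relaxed molecules of the two sides at ωB97X-D/def2-SVP//B3LYP-D3(BJ)/def2-SVP in the gas phase. In electronic energy in the gas phase, the change from B3LYP-D3(BJ)/def2-SVP to ωB97X-D/def2-SVP//B3LYP-D3(BJ)/def2-SVP raises the barrier, counted from the reactant at its lowest located minimum, by 11.6 kcal/mol.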